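Let us look at what hangs on the ring in `C[Si:7](C)(C)[C@H:5]1[CH:6]=[CH:4][CH:9]=[C:8]1[N+](=O)[O-]`. It is a five-membered carbon ring with two double bonds and one saturated carbon. The trimethylsilyl group sits on that saturated carbon, C5, which also carries a hydrogen. C5 has two ring neighbours. C6 carries a hydrogen, and C8 carries the nitro group. Silicon can move to either of them, and that is our fork.

Both paths break Si7-C5. In path 2, Si7-C8 forms, and the board shows `C[Si:7](C)(C)[C@H:5]1[CH:6]=[CH:4][CH:9]=[C:8]1[N+](=O)[O-]>>C[Si:7](C)(C)[C@@:8]1([N+](=O)[O-])[CH:5]=[CH:6][CH:4]=[CH:9]1`. The silyl group and the nitro group then stand on the same ring carbon, C8. C5-C6 and C9-C4 rise to double bonds, and C8-C9 and C4-C6 drop to single bonds. In path 1, Si7-C6 forms, and the board shows `C[Si:7](C)(C)[C@H:5]1[CH:6]=[CH:4][CH:9]=[C:8]1[N+](=O)[O-]>>C[Si:7](C)(C)[C@@H:6]1[CH:5]=[C:8]([N+](=O)[O-])[CH:9]=[CH:4]1`. The nitro group stays on C8, and silicon stands on C6. Here C5-C8 and C4-C9 rise to double bonds, and C6-C4 and C9-C8 drop to single bonds.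

From the structures one would expect both paths to be the same kind of event, with silicon bridging the old and the new carbon. The forecaster pictured the ring at that point with anionic character and silicon with partial positive charge. The forecaster reasoned that groups able to stabilise negative charge on the ring would bring the barrier down. The forecaster reasoned that in path 1 C8 would stand at a terminus of the allylic fragment C8, C9, C4. The forecaster reasoned that the nitro group would then delocalise the charge directly. The forecaster expected that the nitro group of the path 1 product would stay conjugated with the diene. In path 2 the forecaster expected a smaller charge on C8 as a bridged carbon, and it reasoned that the nitro group would do less there. The forecaster reasoned that the path 2 product would take the nitro group out of conjugation with the diene, and that this would raise the transition state. The forecaster expected that path 1 would have the lower barrier, and it guessed a size for the gap.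

Barriers are counted from the reactant at its lowest located minimum; unless something else is named they are given in electronic energy, in the gas phase, at ωB97M-V/def2-TZVP//B3LYP-D3(BJ)/def2-SVP. The blind forecast that path 1 would have the lower barrier holds: the barrier in electronic energy above the reactant at its lowest located minimum at ωB97M-V/def2-TZVP//B3LYP-D3(BJ)/def2-SVP in the gas phase on path 1, 11.4 kcal/mol, is lower than that on path 2, 14.2 kcal/mol. As for the margin between the two paths, the blind forecast of 6.0 kcal/mol for the gap by which path 1 would lie below the other, both barriers taken in electronic energy above the reactant at its lowest located minimum at ωB97M-V/def2-TZVP//B3LYP-D3(BJ)/def2-SVP in the gas phase, came out 3.2 kcal/mol too large.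

With both barriers on the board, path 1 is favoured over path 2, of the paths computed, and the barrier in electronic energy above the reactant at its lowest located minimum at ωB97M-V/def2-TZVP//B3LYP-D3(BJ)/def2-SVP in the gas phase of path 1 lies 2.8 kcal/mol below that of path 2.

Where do the two transition states stand? By bond order is meant the Wiberg bond order in the IAO basis, by charge the IAO charge, at B3LYP-D3(BJ)/def2-SVP. We begin with the new bond of each path. Si7-C8 has made 47% of its change in bond order at the transition state of path 2. On the other path, Si7-C6 has made 50% of its change in bond order at the transition state of path 1. The transition state is central in both paths. The two paths are about the same in the share of its change in bond order that Si7-C5 has made and the charge on Si7, all at the transition state.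

Now we turn to the two ring carbons at the ends of each shift. On path 2 we find a charge of -0.24 e on C5 at the transition state of path 2 beside a charge of -0.06 e on C8. On path 1 we find a charge of -0.22 e on C5 at the transition state of path 1 beside a charge of -0.22 e on C6.

Next we compare the two products with the common reactant. The reaction energy in electronic energy between the separate, relaxed molecules of the two sides at ωB97M-V/def2-TZVP//B3LYP-D3(BJ)/def2-SVP in the gas phase on path 1, 0.6 kcal/mol, is lower than that on path 2, 3.2 kcal/mol.

We finish with the method behind the geometries, where the barrier in electronic energy above the reactant at its lowest located minimum at B3LYP-D3(BJ)/def2-SVP in the gas phase on path 1, 13.6 kcal/mol, is lower than that on path 2, 15.8 kcal/mol.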